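`C=C[C:8]([CH:2]=[CH2:4])=[O:3].c1ccc(S[CH:5]=[CH2:9])cc1`

What does exchanging the phenylthio group on C5 for an isopropoxy group do to the barrier of this ring closure and to its transition state?

The phenylthio reaction is drawn as `C=C[C:8]([CH:2]=[CH2:4])=[O:3].c1ccc(S[CH:5]=[CH2:9])cc1>>C=C[C:8]1=[CH:2][CH2:4][CH2:9][C@@H:5](Sc2ccccc2)[O:3]1`, the isopropoxy reaction as `C=C[C:8]([CH:2]=[CH2:4])=[O:3].CC(C)O[CH:5]=[CH2:9]>>C=C[C:8]1=[CH:2][CH2:4][CH2:9][C@H:5](OC(C)C)[O:3]1`. Both start from `C=C[C:8](=[O:3])[CH:2]=[CH2:4]`, in which C8 carries the carbonyl oxygen O3 and two vinyl groups. One vinyl group, made of C2 and C4, takes part, and the other stays as it is. The alkene partner has a methylene end, C9, and a substituted carbon, C5. The sulfur of the phenylthio group or the oxygen of the isopropoxy group sits directly on C5. That carbon gains a bond: two bonds form, C4-C9 and O3-C5, and they close a ring of six atoms with C2 and C8. C8-O3 drops to a single bond, C2-C8 rises to a double bond, and C4-C2 and C9-C5 drop to single bonds. Only the group on C5 differs between the two members.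

From the structures, the forecaster reasoned that C9 would attack C4 and that C5 would have to carry positive charge. It thought that the lone pair on the atom attached to C5 would have to support that charge by pushing into the alkene. The forecaster expected oxygen to push strongly, with a lone pair matched in size to the carbon p orbital. Sulfur was expected to overlap poorly with carbon, and its lone pair should also be shared with the phenyl ring. The forecaster concluded that the isopropoxy member would have the lower barrier, and it guessed the size of the gap.

The setting, unless another is named: electronic energy, ωB97M-V/def2-TZVP//B3LYP-D3(BJ)/def2-SVP, the gas phase, with a barrier measured from the separated molecules. Each member's transition state is the exo one; the endo paths are not compared here. The blind forecast that the isopropoxy member would have the lower barrier holds: the barrier in electronic energy above the separated molecules at ωB97M-V/def2-TZVP//B3LYP-D3(BJ)/def2-SVP in the gas phase for the isopropoxy member, 14.7 kcal/mol, is lower than that for the phenylthio member, 18.5 kcal/mol. As for the size of the gap, the blind forecast of 2.0 kcal/mol for the gap by which the isopropoxy member would lie below the other, both barriers taken in electronic energy above the separated molecules at ωB97M-V/def2-TZVP//B3LYP-D3(BJ)/def2-SVP in the gas phase, came out 1.8 kcal/mol too small, which counts as a hit. In the calculation itself, the barrier in electronic energy above the separated molecules at ωB97M-V/def2-TZVP//B3LYP-D3(BJ)/def2-SVP in the gas phase of the phenylthio member lies 3.8 kcal/mol above that of the isopropoxy member.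

Next come the two transition states, starting from the two new bonds. By bond order is meant the Wiberg bond order in the IAO basis, by charge the IAO charge, at B3LYP-D3(BJ)/def2-SVP. At the transition state of the isopropoxy member, C4-C9 is further along than O3-C5, and C4-C9 is further along than O3-C5 at the transition state of the phenylthio member. The transition state is early in both members. The two members are about the same in the share of its change in bond order that C4-C9 has made, the share of its change in bond order that O3-C5 has made and the charge on C4, all at the transition state.

The atom that bears the group comes next. At C5, the charge on C5 at the transition state of the phenylthio member, -0.18 e, is more negative than that at the transition state of the isopropoxy member, 0.17 e. The carbonyl oxygen O3 carries a charge of -0.51 e on O3 at the transition state of the phenylthio member, beside a charge of -0.53 e on O3 at the transition state of the isopropoxy member. For the products, the reaction energy in electronic energy between the separate, relaxed molecules of the two sides at ωB97M-V/def2-TZVP//B3LYP-D3(BJ)/def2-SVP in the gas phase for the isopropoxy member, -37.4 kcal/mol, is lower than that for the phenylthio member, -34.6 kcal/mol. Beside the barriers already given stands a second pair: the barrier in electronic energy above the separated molecules at B3LYP-D3(BJ)/def2-SVP in the gas phase for the isopropoxy member, 7.0 kcal/mol, is lower than that for the phenylthio member, 9.4 kcal/mol. At the methylene end, the charge on C9 at the transition state of the phenylthio member, -0.29 e, is more positive than that at the transition state of the isopropoxy member, -0.33 e.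

Does the charge on C9 at the transition state go along with the barrier here?

In this pair the lower barrier in electronic energy above the separated molecules at ωB97M-V/def2-TZVP//B3LYP-D3(BJ)/def2-SVP in the gas phase goes with the more negative charge on C9 at the transition state.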